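`FC(F)(F)c1cccc[n:7]1.C[C:8]1(C(F)(F)F)[O:3][O:6]1`

Start with the bonds: what has to be made and broken at N7, O3, O6 and C8 in `FC(F)(F)c1cccc[n:7]1.C[C:8]1(C(F)(F)F)[O:3][O:6]1>>FC(F)(F)c1cccc[n+:7]1[O-:3].C[C:8](C(F)(F)F)=[O:6]`? The step drawn here, read from left to right, is an oxidation of a pyridine at nitrogen to its N-oxide by a dioxirane. Your pyridine, `FC(F)(F)c1cccc[n:7]1`, is a six-membered ring of five carbons and the nitrogen N7. What does N7 carry? It has two ring bonds, no hydrogen and no formal charge, and the ring carbon next to it bears a trifluoromethyl group. Now the dioxirane, `C[C:8]1(C(F)(F)F)[O:3][O:6]1`. Its three-membered ring is made of C8, O3 and O6, and C8 carries a methyl group and a trifluoromethyl group. Each oxygen has two bonds, one to C8 and one to the other oxygen. Which oxygen ends up on the nitrogen? The labels tell you it is O3. N7-O3 forms, and O3 has to give up both of its ring bonds: O3-O6 breaks, and O3-C8 breaks. What about O6? O6-C8 rises to a double bond, and the three-membered ring is gone. The product from the pyridine, `[O-:3][n+:7]1ccccc1C(F)(F)F`, carries the new bond N7-O3, with a positive formal charge on N7 and a negative formal charge on O3. The other product, `C[C:8](=[O:6])C(F)(F)F`, is a ketone, with its new carbon-oxygen double bond at C8. Harmonic frequencies, geometries and energies all come from B3LYP-D3(BJ)/def2-SVP; ideal gases, 1 atm each, 298.15 K; both barriers are heights above the separated molecules; throughout this class two molecules meet at the saddle point. From electronic to Gibbs free energy a barrier adds three changes: zero-point energy, thermal enthalpy, and entropy times minus the temperature. A correction of +13.1 kcal/mol leads from this step's barrier of 7.8 kcal/mol in electronic energy to 20.9 kcal/mol in free energy. Two molecules become one unit at the saddle point, so free motion turns into vibration: the entropy term alone comes to +13.0 kcal/mol. Four in five of 33 counted steps of the class show a correction from +9.9 kcal/mol to +12.5 kcal/mol, median +11.9 kcal/mol; this step's correction lies over that range. The electronic barrier of a further step, raised by 11.9 kcal/mol, estimates the barrier in free energy; the margin, 2.0 kcal/mol, was enough for at least four in five counted steps. Here: 7.8 kcal/mol plus 11.9 kcal/mol makes 19.7 kcal/mol, against 20.9 kcal/mol computed: 1.2 kcal/mol apart, inside the margin; the margin is the longer of that range's two sides from the median, so a step beyond the end nearer the median can still lie inside it.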